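In `COC[CH2:5][NH:7][CH:3]=O>>COC[CH-:5][NH2+:7][CH:3]=O`, N7-H5 forms and C5-H5 breaks. A class here gathers steps in which the same bonds change; in this step a hydrogen-nitrogen bond forms and a carbon-hydrogen bond breaks; its fellow members are steps that start from one molecule, from two public data sets, recomputed here. The sorting looks at the changing bonds and at which of them share an atom, at nothing beyond in the molecule; the members hold up to 9 non-hydrogen atoms. The reactant is an open-chain secondary formamide. Its nitrogen, N7, carries one hydrogen and two carbon neighbours: the formyl carbon C3, which bears a hydrogen and a doubly bonded oxygen, and the methylene carbon C5. C5 holds two hydrogens, one of them H5, and its remaining bond runs to a second methylene carbon, which carries the methoxy group at the end of the chain. H5 starts on C5 and ends on N7, and these two atoms are directly bonded to each other. The two changing bonds share H5 as their common atom. In the product, N7 bears two hydrogens and a formal positive charge, and C5 bears one hydrogen and a formal negative charge, the two opposite charges standing on adjacent atoms of an overall neutral molecule. Counted from the minimum at the reactant end of the path: electronic energies, gas phase, geometries from B3LYP-D3(BJ)/def2-SVP throughout. From B3LYP-D3(BJ)/def2-SVP to ωB97M-V/def2-TZVP this step's barrier goes from 98.0 kcal/mol to 96.9 kcal/mol: by -1.1 kcal/mol. The 223 steps of its class computed alike show -0.8 kcal/mol in the median for that change, eight of ten between -2.2 kcal/mol and +1.9 kcal/mol: this step lies inside that span. Here the allowance outweighs the class's median move, -0.8 kcal/mol; for a next step computed alike expect the barrier at ωB97M-V/def2-TZVP within 2.7 kcal/mol of its barrier at B3LYP-D3(BJ)/def2-SVP plus the class's median: of the steps counted, eight of ten or more bear that out. Left as it stands, this step's 98.0 kcal/mol at B3LYP-D3(BJ)/def2-SVP lies 1.1 kcal/mol from its barrier at ωB97M-V/def2-TZVP; the class's median added gives a sum of 97.2 kcal/mol, 0.3 kcal/mol away: within the allowance. This step is itself among the 223 steps counted.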